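Notes to self on the ring-opening hydrogen transfer between the amino aziridinol and the imine. On seeing the structures, the forecaster thought of a group transfer running through a cyclic arrangement of six atoms. For the bookkeeping: partner A is `C[C:2]1([NH2:7])N[CH:5]1O`, which bears C2, C5, N7 and H7, and partner B is `[CH2:6]=[NH:1]`, which bears N1 and C6. As drawn, H7 moves from the amino nitrogen N7 to the imine carbon C6. So N7-H7 breaks and C6-H7 forms. The imine nitrogen attaches to the ring carbon that carries the hydroxyl group, so C5-N1 forms. The three-membered ring opens where C5-C2 breaks. The product `[H]/[N:7]=[C:2](\C)N[CH:5](O)[NH:1][CH3:6]` has N7 doubly bonded to C2 and N1 now singly bonded to C6, and C5 carries the hydroxyl group, the former ring nitrogen and the new methylamino nitrogen.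

Now the forecast. The forecaster reasoned that opening a three-membered ring should cost less than breaking an ordinary carbon-carbon bond. It reasoned that the oxygen and the ring nitrogen next to C5 would support positive character there, so that C5 should be a good target for N1. The forecaster argued that the conjugation of the newly made carbon-nitrogen double bond with the neighbouring nitrogen would help as H7 leaves. Against this, the forecaster judged that delivering a hydrogen to carbon and changing several bonds at once would put demands on the cyclic geometry. Weighing these, it guessed a barrier of the kind it thought usual for such transfers. For the geometry it expected the new carbon-nitrogen bond to be roughly midway in forming and the hydrogen to be partly handed over. The forecaster reasoned that forming and breaking would balance in a moderately exothermic step, so that the transition state should lie midway.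

Now the calculation, geometry to begin with. The optimised saddle point has a C6-H7 distance of 1.28 Å at the transition state, against a C6-H7 distance of 1.10 Å at the product end of the path. The blind forecast of 1.40 Å for C6-H7 at the transition state was 0.12 Å too long, which counts as a hit. The hydrogen's old bond is stretched to an N7-H7 distance of 1.45 Å. The heavy-atom contact comes next: the saddle point shows a C5-N1 distance of 2.41 Å, and the path ends with a C5-N1 distance of 1.44 Å at the product end of the path. For this distance, the blind forecast of 2.00 Å for C5-N1 at the transition state was 0.41 Å too short. The ring bond stands at a C5-C2 distance of 1.87 Å, starting from a C5-C2 distance of 1.49 Å at the reactant end of the path.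

What moves in the reaction coordinate? The saddle point has a single imaginary frequency of 1084i cm-1. In that mode, of the stretching of the four forming and breaking bonds in the imaginary mode, N7-H7 makes up 56%, and of the stretching of the four forming and breaking bonds in the imaginary mode, C6-H7 makes up 41%.

A convention before the bond orders: charges are IAO charges and bond orders are Wiberg bond orders in the IAO basis, at B3LYP-D3(BJ)/def2-SVP. Bond by bond, N7-H7 stands at 61% of its change in bond order at the transition state, and C6-H7 stands at 59% of its change in bond order. For the heavy atoms, C5-C2 stands at 51% of its change in bond order, while C5-N1 stands at 27% of its change in bond order. As for the sequence, along the path C5-N1 lags behind C6-H7. Over the whole set, the four forming and breaking bonds have made 50% of their change in bond order on average at the transition state. On where the saddle point sits: the blind forecast that the transition state would be central holds: the saddle point is central.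

Charge flow, for later reference: partner A has given up 0.23 e of charge at the transition state.

Energies last. The convention: barriers are counted from the complex of the two partners; unless something else is named they are given in electronic energy, in the gas phase, at M06-2X/def2-TZVP//B3LYP-D3(BJ)/def2-SVP. The two end minima are linked by a reaction energy in electronic energy between the minima at the two ends of the path at M06-2X/def2-TZVP//B3LYP-D3(BJ)/def2-SVP in the gas phase that comes to -33.2 kcal/mol. The climb comes out as a 71.6 kcal/mol barrier in electronic energy above the complex of the two partners at M06-2X/def2-TZVP//B3LYP-D3(BJ)/def2-SVP in the gas phase. The blind forecast of 30.0 kcal/mol for the barrier in electronic energy above the complex of the two partners at M06-2X/def2-TZVP//B3LYP-D3(BJ)/def2-SVP in the gas phase was 41.6 kcal/mol too low.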